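The question is how high the barrier of this step is, and how far that number differs from level to level.

In the reactant `[H]/N=[C:8](/[CH:2]=[C:6](\C)C(=C)C)[CH2:7][NH2:4]`, C8 carries a doubly bonded nitrogen with one hydrogen on it, and C8 is joined to both C2 and C7. C7 is a methylene carbon bearing the amino nitrogen N4, and H4 is one of the two hydrogens on N4. C2 carries one hydrogen and is doubly bonded to C6, which bears a methyl group and an isopropenyl group. The reaction as drawn is `[H]/N=[C:8](/[CH:2]=[C:6](\C)C(=C)C)[CH2:7][NH2:4]>>[NH:4]=[CH2:7].C=C(C)[CH:6](C)[CH:2]=[C:8]=N`.

Reading the two sides against each other, C6-H4 forms, N4-H4 breaks and C7-C8 breaks, so the reactant comes apart into two products. C7-N4 rises to a double bond, C8-C2 rises to a double bond, and C6-C2 drops to a single bond. At the saddle point the reacting atoms form a ring of six atoms.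

The saddle point and the minima on both sides were optimised at B3LYP-D3(BJ)/def2-SVP in the gas phase. The other two levels, B3LYP/def2-SVP and M06-2X/def2-TZVP, are single points on those structures. What does each of these levels do to the barrier, and what height does each give? What separates the two ends of the path?

Barriers are counted from the minimum at the reactant end of the path; unless something else is named they are given in electronic energy, in the gas phase, at B3LYP-D3(BJ)/def2-SVP.

The dispersion term is the place to start. At B3LYP-D3(BJ)/def2-SVP, in electronic energy, the D3(BJ) dispersion term lowers the barrier, counted from the minimum at the reactant end of the path, by 1.9 kcal/mol. One more shift remains. For this saddle point, going from B3LYP-D3(BJ)/def2-SVP to M06-2X/def2-TZVP//B3LYP-D3(BJ)/def2-SVP, in electronic energy in the gas phase, raises the barrier, counted from the minimum at the reactant end of the path, by 4.4 kcal/mol.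

Now the barriers themselves, level by level. With the saddle point and the minima on both sides kept as optimised at B3LYP-D3(BJ)/def2-SVP, the barrier in electronic energy above the minimum at the reactant end of the path in the gas phase comes to 58.5 kcal/mol at B3LYP-D3(BJ)/def2-SVP, 60.4 kcal/mol at B3LYP/def2-SVP and 62.9 kcal/mol at M06-2X/def2-TZVP.

Now the two ends of the path, in the order of levels used above. The step comes out with a reaction energy in electronic energy between the minima at the two ends of the path at B3LYP-D3(BJ)/def2-SVP in the gas phase that comes to 33.6 kcal/mol. Beside it stands a reaction energy in electronic energy between the minima at the two ends of the path at B3LYP/def2-SVP//B3LYP-D3(BJ)/def2-SVP in the gas phase that comes to 32.3 kcal/mol. The third entry is a reaction energy in electronic energy between the minima at the two ends of the path at M06-2X/def2-TZVP//B3LYP-D3(BJ)/def2-SVP in the gas phase that comes to 31.0 kcal/mol.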